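`C=CC[N:1]=[N+:4]=[N-:2].Fc1ccccc1[C:3]#[CH:8]`

In every member of this series an organic azide meets the same terminal alkyne, `[CH:8]#[C:3]c1ccccc1F`, and the groups around the reacting atoms can be read directly off the drawing. On the alkyne, C3 bears an ortho-fluorophenyl ring and C8 bears a single hydrogen. On the azide, N1 bears the group that varies, N4 is the central nitrogen with its formal positive charge, and N2 is the terminal nitrogen with no substituent. The allyl member shows the whole change: `C=CC[N:1]=[N+:4]=[N-:2].Fc1ccccc1[C:3]#[CH:8]>>C=CC[n:1]1[n:4][n:2][c:3](-c2ccccc2F)[cH:8]1`. Two bonds form in the same step, N1-C8 and N2-C3, and the drawn product `C=CC[n:1]1[cH:8][c:3](-c2ccccc2F)[n:2][n:4]1` contains a triazole ring of five atoms, N1, N4, N2, C3 and C8, with the aryl ring on C3 and the varied group on N1.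

The allyl member starts from `C=CC[N:1]=[N+:4]=[N-:2]`, the methoxymethyl member from `COC[N:1]=[N+:4]=[N-:2]`, the vinyl member from `C=C[N:1]=[N+:4]=[N-:2]` and the ethyl member from `CC[N:1]=[N+:4]=[N-:2]`. In each, the varied group is attached to N1, one of the atoms that gains a new bond, and it lies across the azide from N2. Three members link the group to N1 through a methylene carbon: the allyl group continues from it into a carbon-carbon double bond, the methoxymethyl group into an oxygen, and the ethyl group into a methyl end. The vinyl member stands apart as drawn, with the carbon on N1 itself part of a carbon-carbon double bond.

What would this change do to the barrier? The forecaster reasoned that the vinyl group would conjugate with the azide and lower its empty orbital. It reasoned that this conjugation would remain with the ring nitrogen as the triazole forms. The forecaster expected that vinyl would have the lowest barrier. The forecaster argued that the methoxymethyl group would withdraw electron density through its oxygen. That pull should make the azide more electrophilic toward the aryl-bearing alkyne and should give it an advantage over a plain alkyl group. The allyl and ethyl groups were expected to act as simple saturated links to N1. The forecaster thought that the remote double bond of allyl would offer a slight inductive pull and some attractive contact with the aryl ring. It judged that ethyl would leave the azide least reactive toward this partner. The barriers should then rise from vinyl through methoxymethyl and allyl to ethyl.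

The calculation now takes over. The setting, unless another is named: electronic energy, ωB97M-V/def2-TZVP//B3LYP-D3(BJ)/def2-SVP, the gas phase, with a barrier measured from the separated molecules. The blind forecast that the barriers would rise in the order the vinyl member, the methoxymethyl member, the allyl member and the ethyl member does not hold: in rising order of the barrier in electronic energy above the separated molecules at ωB97M-V/def2-TZVP//B3LYP-D3(BJ)/def2-SVP in the gas phase: the allyl member, 19.6 kcal/mol, and the methoxymethyl member, 19.6 kcal/mol, and the ethyl member, 19.7 kcal/mol, about the same; the vinyl member, 21.5 kcal/mol. The four barriers span a range of 1.9 kcal/mol between the lowest and the highest value of the barrier in electronic energy above the separated molecules at ωB97M-V/def2-TZVP//B3LYP-D3(BJ)/def2-SVP in the gas phase in the series. A second set of barriers spans a range of 2.2 kcal/mol between the lowest and the highest value of the barrier in electronic energy above the separated molecules at B3LYP-D3(BJ)/def2-SVP in the gas phase in the series. Within that second set stand a 13.3 kcal/mol barrier in electronic energy above the separated molecules at B3LYP-D3(BJ)/def2-SVP in the gas phase for the allyl member and a 13.8 kcal/mol barrier in electronic energy above the separated molecules at B3LYP-D3(BJ)/def2-SVP in the gas phase for the methoxymethyl member. Completing it are a 14.5 kcal/mol barrier in electronic energy above the separated molecules at B3LYP-D3(BJ)/def2-SVP in the gas phase for the ethyl member and a 15.5 kcal/mol barrier in electronic energy above the separated molecules at B3LYP-D3(BJ)/def2-SVP in the gas phase for the vinyl member.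

Which other quantities shift from member to member? The reaction energy comes first. Across the three methylene links sit a reaction energy of -78.1 kcal/mol in electronic energy between the separate, relaxed molecules of the two sides at ωB97M-V/def2-TZVP//B3LYP-D3(BJ)/def2-SVP in the gas phase for the ethyl member, a reaction energy of -77.7 kcal/mol in electronic energy between the separate, relaxed molecules of the two sides at ωB97M-V/def2-TZVP//B3LYP-D3(BJ)/def2-SVP in the gas phase for the allyl member and a reaction energy of -77.0 kcal/mol in electronic energy between the separate, relaxed molecules of the two sides at ωB97M-V/def2-TZVP//B3LYP-D3(BJ)/def2-SVP in the gas phase for the methoxymethyl member. The remaining azide stands at a reaction energy of -75.0 kcal/mol in electronic energy between the separate, relaxed molecules of the two sides at ωB97M-V/def2-TZVP//B3LYP-D3(BJ)/def2-SVP in the gas phase for the vinyl member.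

The saddle point itself is the next question. Charges are IAO charges and bond orders are Wiberg bond orders in the IAO basis, at B3LYP-D3(BJ)/def2-SVP. The transition state is early in all four members. How long are the two forming bonds? For the bond to the hydrogen-bearing alkyne carbon, in rising order of the length of N1-C8 at the transition state: the methoxymethyl member, 2.07 Å, and the allyl member, 2.08 Å, and the ethyl member, 2.08 Å, about the same; the vinyl member, 2.12 Å. For the bond to the aryl-bearing carbon, in rising order of the length of N2-C3 at the transition state: the vinyl member, 2.25 Å; the allyl member, 2.31 Å, and the ethyl member, 2.31 Å, and the methoxymethyl member, 2.31 Å, about the same. One member has a fact of its own: N1-C8 and N2-C3 are about equally far along at the transition state of the vinyl member.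

The charges remain. At the substituted nitrogen the optimised structures show N1 with a charge of -0.16 e at the transition state of the vinyl member and N1 with a charge of -0.21 e at the transition state of the methoxymethyl member. The set continues with N1 with a charge of -0.19 e at the transition state of the ethyl member and N1 with a charge of -0.19 e at the transition state of the allyl member. On the aryl-bearing alkyne carbon the same structures show C3 with a charge of -0.04 e at the transition state of the vinyl member and C3 with a charge of -0.05 e at the transition state of the methoxymethyl member. That set continues with C3 with a charge of -0.05 e at the transition state of the ethyl member and C3 with a charge of -0.06 e at the transition state of the allyl member.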